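Which bonds have to be made and broken in `C[S@@:3](=[O:5])[CH2:8][CH2:2]c1cccc(C#N)c1>>C[S:3][OH:5].N#Cc1cccc([CH:2]=[CH2:8])c1`? H2-C2 breaks. C8-S3 breaks. H2-O5 forms.

The step drawn here, read from left to right, is a sulfoxide syn elimination.

What is the molecule on the left? It is `C[S@@:3](=[O:5])[CH2:8][CH2:2]c1cccc(C#N)c1`, a single neutral molecule. Its sulfur atom, S3, carries three groups as drawn: a methyl group, the oxygen O5 through a double bond, and the methylene carbon C8. The drawing specifies the configuration at S3.

What lies beyond C8? A two-carbon chain runs from S3 to a benzene ring: C8 is bonded to C2, and C2 is bonded to the ring. C2 is a second methylene carbon, and H2 is one of its two hydrogens. The ring also carries a cyano group, meta to the chain. No bond of the ring or of the cyano group changes.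

Which atoms take part in the change? There are five: H2, C2, C8, S3 and O5. H2 passes from C2 to O5, and the chain parts from sulfur at C8.

What is new on the right? The one molecule has become two. In `C[S:3][OH:5]`, S3-O5 drops to a single bond; S3 bears the methyl group and O5, and O5 bears the former H2 as a new hydroxyl hydrogen. In `[CH2:8]=[CH:2]c1cccc(C#N)c1`, C2-C8 rises to a double bond, which makes a vinyl group on the ring; C2 bears one hydrogen and the ring, and C8 bears two hydrogens.

Barriers from the reactant at its lowest located minimum, in electronic energy, in the gas phase, on geometries optimised at B3LYP-D3(BJ)/def2-SVP.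

At B3LYP-D3(BJ)/def2-SVP this step's barrier is 23.1 kcal/mol, at B3LYP-D3(BJ)/def2-TZVP 29.1 kcal/mol: a move by +6.0 kcal/mol.

Its class, 48 steps computed alike, has a median of +6.5 kcal/mol for that change, with eight of ten from +5.8 kcal/mol to +7.3 kcal/mol: this step lies inside that span.

The barrier at B3LYP-D3(BJ)/def2-SVP with the class's median added came within 0.8 kcal/mol of the barrier at B3LYP-D3(BJ)/def2-TZVP in eight of ten or more of these steps: allow for as much on a next step of the class.

On this step itself 23.1 kcal/mol with the median added gives 29.6 kcal/mol, 0.5 kcal/mol from the 29.1 kcal/mol at B3LYP-D3(BJ)/def2-TZVP: within that allowance; with nothing added the two barriers lie 6.0 kcal/mol apart; this step is itself among the 48 steps counted.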